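Which bonds have to be made and broken in `C[C:2](C)=[CH2:8].C/[CH:1]=[N:4]/[NH2:7]>>[H]/[N:7]=[N:4]\[CH:1](C)[C:2](C)(C)[CH3:8]`? Two bonds form, C8-H7 and C2-C1, and one breaks, N7-H7. Three other bonds change in the drawing: C1-N4 drops to a single bond, N4-N7 rises to a double bond, and C2-C8 drops to a single bond. Read atom by atom, the product has C1 carrying its methyl group and C2, while C2 carries its two methyl groups and C8, now a third methyl group. N7 keeps one hydrogen. At the saddle point the reacting atoms C1, N4, N7, H7, C8 and C2 form a ring of six atoms.

Before any height is quoted, what has to be known? To begin with, where the structures come from. The saddle point and the minima on both sides were optimised at B3LYP-D3(BJ)/def2-SVP in gas phase. Then, which levels are being asked. Three others enter as single points on those geometries: B3LYP/def2-SVP, M06-2X/def2-TZVP and ωB97M-V/def2-TZVP. Two questions stay open. What does going from the geometry's own level to each of the others do to the number? And how high is the barrier at each level?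

Barriers are counted from the separated molecules; unless something else is named they are given in electronic energy, in the gas phase, at B3LYP-D3(BJ)/def2-SVP. The shifts come first, beginning with the level that keeps the basis set of the geometry's own level. In electronic energy in the gas phase, the change from B3LYP-D3(BJ)/def2-SVP to B3LYP/def2-SVP//B3LYP-D3(BJ)/def2-SVP raises the barrier, counted from the separated molecules, by 8.6 kcal/mol. What does a new functional with a new basis set do to this saddle point? In electronic energy in the gas phase, the change from B3LYP-D3(BJ)/def2-SVP to M06-2X/def2-TZVP//B3LYP-D3(BJ)/def2-SVP raises the barrier, counted from the separated molecules, by 6.7 kcal/mol. And the remaining level, which shares that new basis set? In electronic energy in the gas phase, the change from B3LYP-D3(BJ)/def2-SVP to ωB97M-V/def2-TZVP//B3LYP-D3(BJ)/def2-SVP raises the barrier, counted from the separated molecules, by 7.4 kcal/mol.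

A shift still leaves the height itself to be stated, so each level has to be asked again, in the same order. The geometry's own level assigns this saddle point a 32.6 kcal/mol barrier in electronic energy above the separated molecules at B3LYP-D3(BJ)/def2-SVP in the gas phase. Next on the list comes a 41.2 kcal/mol barrier in electronic energy above the separated molecules at B3LYP/def2-SVP//B3LYP-D3(BJ)/def2-SVP in the gas phase. The third answer is a 39.3 kcal/mol barrier in electronic energy above the separated molecules at M06-2X/def2-TZVP//B3LYP-D3(BJ)/def2-SVP in the gas phase. The last level to be asked returns a 39.9 kcal/mol barrier in electronic energy above the separated molecules at ωB97M-V/def2-TZVP//B3LYP-D3(BJ)/def2-SVP in the gas phase.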